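In `N/[CH:5]=[N:4]\O[C:9](O)=[CH2:2]`, C5 carries an amino group and a hydrogen and is double-bonded to N4. N4 carries an oxygen, and this oxygen links it to C9. C9 bears a hydroxyl group as well, and so holds two oxygens, and it is double-bonded to the methylene carbon C2. The two double bonds thus stand on either side of the linking oxygen. The step as drawn is `N/[CH:5]=[N:4]\O[C:9](O)=[CH2:2]>>N[CH:5]1[N:4]2O[C:9]2(O)[CH2:2]1`. Reading across the arrow, C5-C2 is a new bond and C9-N4 is a new bond. C9-C2 drops to a single bond, and C5-N4 drops to a single bond. The amino group stays on C5, the hydroxyl group stays on C9, and the linking oxygen keeps its place between N4 and C9. The product holds a four-membered ring of C5, N4, C9 and C2, and a three-membered ring of N4, the linking oxygen and C9; the two rings share C9-N4. At the saddle point, the reacting atoms form a ring of four atoms. This saddle point and the minima on both sides were optimised at B3LYP-D3(BJ)/def2-SVP in gas phase, and every other level here is a single point on those optimised structures.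

Two questions are open. How high does the saddle point stand above the reactant minimum, and how far apart are the two minima? And how far do these numbers differ from level to level? What follows is electronic energy at B3LYP-D3(BJ)/def2-SVP in the gas phase wherever nothing else is named, with each barrier counted from the minimum at the reactant end of the path. The optimised structures themselves yield a barrier in electronic energy above the minimum at the reactant end of the path at B3LYP-D3(BJ)/def2-SVP in the gas phase that comes to 74.7 kcal/mol. The two minima are separated by a reaction energy of 28.2 kcal/mol in electronic energy between the minima at the two ends of the path at B3LYP-D3(BJ)/def2-SVP in the gas phase.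

The first single point yields a barrier in electronic energy above the minimum at the reactant end of the path at B3LYP/def2-SVP//B3LYP-D3(BJ)/def2-SVP in the gas phase that comes to 76.3 kcal/mol. For the two minima it gives a reaction energy of 29.2 kcal/mol in electronic energy between the minima at the two ends of the path at B3LYP/def2-SVP//B3LYP-D3(BJ)/def2-SVP in the gas phase. In electronic energy in the gas phase, the change from B3LYP-D3(BJ)/def2-SVP to B3LYP/def2-SVP//B3LYP-D3(BJ)/def2-SVP raises the barrier, counted from the minimum at the reactant end of the path, by 1.7 kcal/mol.

The remaining two levels share one basis set, a different one from that used so far, and each has its own functional. The first of them yields a barrier in electronic energy above the minimum at the reactant end of the path at M06-2X/def2-TZVP//B3LYP-D3(BJ)/def2-SVP in the gas phase that comes to 73.8 kcal/mol. The same single points give a reaction energy of 21.1 kcal/mol in electronic energy between the minima at the two ends of the path at M06-2X/def2-TZVP//B3LYP-D3(BJ)/def2-SVP in the gas phase. In electronic energy in the gas phase, the change from B3LYP-D3(BJ)/def2-SVP to M06-2X/def2-TZVP//B3LYP-D3(BJ)/def2-SVP moves the barrier, counted from the minimum at the reactant end of the path, by 0.9 kcal/mol, which counts as about the same.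

The last level yields a barrier in electronic energy above the minimum at the reactant end of the path at ωB97M-V/def2-TZVP//B3LYP-D3(BJ)/def2-SVP in the gas phase that comes to 71.4 kcal/mol. Its single points give a reaction energy of 19.7 kcal/mol in electronic energy between the minima at the two ends of the path at ωB97M-V/def2-TZVP//B3LYP-D3(BJ)/def2-SVP in the gas phase. In electronic energy in the gas phase, the change from B3LYP-D3(BJ)/def2-SVP to ωB97M-V/def2-TZVP//B3LYP-D3(BJ)/def2-SVP lowers the barrier, counted from the minimum at the reactant end of the path, by 3.3 kcal/mol.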